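Let us put the step on the board and read it slowly: `Fc1ccccc1/[C:3]([CH3:1])=[CH:8]/[CH:5]=[O:4]>>Fc1ccccc1[C:3](=[CH2:1])/[CH:8]=[CH:5]\[OH:4]`. On the left, C3 carries three things: the methyl carbon C1, which holds H1, a fluorophenyl ring with its fluorine beside the point of attachment, and a double bond to C8. C8 is joined to C5, and C5 is the aldehyde carbon, double-bonded to O4. On the right, C1 is a methylene end and O4 holds the former H1.

The step drawn here, read from left to right, is a [1,5] sigmatropic shift of hydrogen from a methyl group, cis to the carbonyl group, to the oxygen of an enone or enal, giving a dienol.

We can read the bookkeeping straight off the drawing. The H1-C1 bond breaks and the H1-O4 bond forms. In the same step, C1-C3 rises to a double bond, C3-C8 drops to a single bond, C8-C5 rises to a double bond and C5-O4 drops to a single bond.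

So what do we mean by the barrier of this one saddle point? How high is it, from where do we count it, and how far does the number move with the level and the medium?

As our convention, the level is ωB97M-V/def2-TZVP//B3LYP-D3(BJ)/def2-SVP in the gas phase, the energies are given in electronic energy and a barrier is counted from the reactant at its lowest located minimum, unless something else is named. Moving H1 from C1 to O4 then costs a barrier that comes to 29.4 kcal/mol above the reactant at its lowest located minimum, in electronic energy at ωB97M-V/def2-TZVP//B3LYP-D3(BJ)/def2-SVP in the gas phase.

Now the starting point. We have one molecule on the board, and the path has a minimum of its own at the reactant end. Counted from that point, we write down a barrier that comes to 29.4 kcal/mol above the minimum at the reactant end of the path, in electronic energy at ωB97M-V/def2-TZVP//B3LYP-D3(BJ)/def2-SVP in the gas phase.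

Next we hold the geometries and vary the level. On the geometries optimised at B3LYP-D3(BJ)/def2-SVP, the saddle point's and those of the minima on both sides, the barrier in electronic energy above the reactant at its lowest located minimum in the gas phase comes to 26.9 kcal/mol at B3LYP-D3(BJ)/def2-SVP, 29.3 kcal/mol at M06-2X/6-311+G(d,p), 29.9 kcal/mol at ωB97X-D/6-311+G(d,p), 29.6 kcal/mol at ωB97X-D/def2-TZVP and 29.4 kcal/mol at ωB97M-V/def2-TZVP.

Let us take the shifts one at a time. Set against B3LYP-D3(BJ)/def2-SVP, M06-2X/6-311+G(d,p)//B3LYP-D3(BJ)/def2-SVP raises the barrier, counted from the reactant at its lowest located minimum, by 2.4 kcal/mol; both barriers are in electronic energy in the gas phase. On the next line of the board, set against B3LYP-D3(BJ)/def2-SVP, ωB97X-D/6-311+G(d,p)//B3LYP-D3(BJ)/def2-SVP raises the barrier, counted from the reactant at its lowest located minimum, by 3.0 kcal/mol; both barriers are in electronic energy in the gas phase. One more comparison remains: set against B3LYP-D3(BJ)/def2-SVP, ωB97X-D/def2-TZVP//B3LYP-D3(BJ)/def2-SVP raises the barrier, counted from the reactant at its lowest located minimum, by 2.7 kcal/mol; both barriers are in electronic energy in the gas phase.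

What happens when a continuum surrounds the molecule? The calculation has two media, each under two continuum models. We begin with the polar pair of entries, and at B3LYP-D3(BJ)/def2-SVP, in electronic energy, a conductor-like polarizable continuum model of acetonitrile in place of the gas phase moves the barrier, counted from the reactant at its lowest located minimum, by 0.8 kcal/mol: the two values count as about the same. With the second model of that medium, at B3LYP-D3(BJ)/def2-SVP, in electronic energy, the SMD (solvation model based on density) continuum model of acetonitrile in place of the gas phase moves the barrier, counted from the reactant at its lowest located minimum, by 0.6 kcal/mol: the two values count as about the same. Turning to the other medium, at B3LYP-D3(BJ)/def2-SVP, in electronic energy, a conductor-like polarizable continuum model of toluene in place of the gas phase moves the barrier, counted from the reactant at its lowest located minimum, by 0.4 kcal/mol: the two values count as about the same. With its second model, at B3LYP-D3(BJ)/def2-SVP, in electronic energy, the SMD (solvation model based on density) continuum model of toluene in place of the gas phase moves the barrier, counted from the reactant at its lowest located minimum, by 0.4 kcal/mol: the two values count as about the same.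

Where does the step lead?

The step carries a reaction energy of 8.6 kcal/mol between the minima at the two ends of the path, in electronic energy at ωB97M-V/def2-TZVP//B3LYP-D3(BJ)/def2-SVP in the gas phase.

The same step shows a reaction energy of 10.2 kcal/mol between the minima at the two ends of the path, in electronic energy at B3LYP-D3(BJ)/def2-SVP in the gas phase.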